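In the reaction as drawn, `CC(=O)OCC[C@@:4]1(F)[N:1]=[N:2]1>>CC(=O)OCC[C:4]F.[N:1]#[N:2]`, the reacting carbon C4 is bonded to N1 and N2 and also carries a fluorine atom and a saturated chain of two methylene groups, the second of them bound to the oxygen of an acetate ester. As drawn, from left to right, this step is a loss of dinitrogen from a diazirine to a carbene. The reactant `CC(=O)OCC[C:4]1(F)[N:1]=[N:2]1` is a single molecule with one ring of three atoms, two nitrogen and one carbon. On the product side stand two separate molecules. One is the carbene `CC(=O)OCC[C:4]F`, an open chain whose end carbon is C4, with two bonds to it where the reactant has four. The other is dinitrogen, `[N:1]#[N:2]`, made up of N1 and N2 alone. Of the ten non-hydrogen atoms of the reactant, eight end in the carbene and two in dinitrogen. Two bonds break, C4-N1 and C4-N2, and the ring is gone with them. The drawing shows no bond between atoms that are apart in the reactant. The one bond of dinitrogen is N1-N2, which is already present in the ring, drawn double there and triple in the product. Both sides are drawn with no formal charges. Both reaction energies are differences between the separate, relaxed molecules of the two sides, product side less reactant side; energies, geometries and harmonic frequencies alike come from B3LYP-D3(BJ)/def2-SVP, gas phase; the class is one in which one molecule becomes two. This step's reaction energy is 14.9 kcal/mol in electronic energy and 10.3 kcal/mol with zero-point energy: a correction of -4.6 kcal/mol. The correction is a change in zero-point energy, the energy that every vibration keeps even at absolute zero: one molecule ends as two, so some vibrations have turned into free motion, and the product side holds less zero-point energy. Over all 8,144 computed steps in which one molecule becomes two, whatever their class, none larger than 24 non-hydrogen atoms, the middle one of the corrections is -3.8 kcal/mol; four in five stay between -5.0 kcal/mol and -2.4 kcal/mol; for a step whose class is not counted, that gives: electronic reaction energy less 3.8 kcal/mol, margin 1.4 kcal/mol. In this one class 107 steps are counted: median correction -4.1 kcal/mol, four fifths of them between -4.4 kcal/mol and -3.2 kcal/mol; this step lies under that range. The reaction energy with zero-point energy of a further step of this class is estimated by its electronic reaction energy less 4.1 kcal/mol, the margin being 0.9 kcal/mol (how far that range reaches from its median); neither margin says how accurate a reaction energy is at this level: each measures the spread of the correction. Here the rule by the count of molecules yields 11.1 kcal/mol and the calculation 10.3 kcal/mol: a gap of 0.8 kcal/mol, inside that rule's margin of 1.4 kcal/mol. Worked with the class's median, 14.9 kcal/mol less 4.1 kcal/mol comes to 10.8 kcal/mol, 0.5 kcal/mol from the computed 10.3 kcal/mol, inside the class's margin of 0.9 kcal/mol; here the class's rule comes nearer; since the class's margin is the longer side of the class's range, a step beyond the end nearer the median can still lie inside that margin. On the same geometries the more reliable ωB97M-V/def2-TZVP gives this step an electronic reaction energy of +8.0 kcal/mol.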